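`C[c:1]1[nH][n:5][cH:9][cH:6]1`

One bond has to be made in this step: C1-N5 forms, and no bond of the drawn reactant breaks outright. The reactant is `Cc1ccn[nH]1`, written with labels as `C[c:1]1[nH][n:5][cH:9][cH:6]1`. It is a ring of five atoms, in which C1 carries the methyl group and is joined on one side to the nitrogen that bears hydrogen and on the other side to C6. C6 is joined to C9, C9 to N5, and N5 to the nitrogen that bears hydrogen, which closes the ring. C1 and N5 are thus both neighbours of this one nitrogen and have no bond to each other. The product is `C[C@]12C=CN1N2`, with labels `C[C@@:1]12N[N:5]1[CH:9]=[CH:6]2`. Once C1-N5 forms, the five-membered ring is divided into two rings that share the new bond: a ring of three atoms made of C1, N5 and the nitrogen that bears hydrogen, and a ring of four atoms made of C1, C6, C9 and N5. The reacting atoms C1 and N5 at the transition state form the ring of three atoms with the bridging nitrogen. The drawn structures show the remaining changes. C1-C6 drops to a single bond. C9-C6 rises to a double bond. C9-N5 drops to a single bond. C1 ends with four single bonds and becomes a stereocentre.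

Three questions are open. How high is the energy along this path? Where on the path does the transition state lie? Do the four bonds change in one go or in separate stages?

Two conventions come before any number. For the energies, unless something else is named, an energy here is an electronic energy at B3LYP-D3(BJ)/def2-SVP in the gas phase, and a barrier is counted from the minimum at the reactant end of the path. For the bonds, the bond orders are of Wiberg's kind, in the IAO basis.

The path is followed from the reactant end, and the thing to look at is the distance between C1 and N5 across the ring. The calculation gives a point near the start: 7% into the stretch of the path in which the bonds change, the electronic energy at B3LYP-D3(BJ)/def2-SVP in the gas phase stands at 107.8 kcal/mol above the minimum at the reactant end of the path; C1-N5 is 1.97 Å long (bond order 0.26).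

Next to ask is where the top of the path stands. According to the calculation, the transition state comes at 23% of the stretch of the path in which the bonds change, and judged by how far the bond changes have come, the transition state is early. At this top the calculation gives a barrier of 110.2 kcal/mol in electronic energy above the minimum at the reactant end of the path at B3LYP-D3(BJ)/def2-SVP in the gas phase. On the same geometry, the second level gives a barrier of 104.7 kcal/mol in electronic energy above the minimum at the reactant end of the path at ωB97M-V/def2-TZVP//B3LYP-D3(BJ)/def2-SVP in the gas phase.

Beyond the top, the question is how far the new bond has come. In the calculation, C1-N5 is half changed at 32% of the stretch of the path in which the bonds change. As for the way the four changes are spread over the path, along the path the bonds change in one stage.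

What remains is the product end, where the two rings share the new bond and its length is again the thing to look at. The calculation places a point there: 94% into the stretch of the path in which the bonds change, the electronic energy at B3LYP-D3(BJ)/def2-SVP in the gas phase stands at 93.1 kcal/mol above the minimum at the reactant end of the path; C1-N5 is 1.57 Å long (bond order 0.88).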